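How high is the barrier when a methyl group and an amino group trade places between two carbons, and what does the saddle point look like?

Let us begin with what a blind forecaster would have. It would have the structures and the bonds that change, and it would have no computed number at all. The reaction as drawn is `C[C:7](=N)[CH3:5].[H]/N=[CH:4]\[NH2:1]>>[H]/N=[C:7](\C)[NH2:1].[H]/N=[CH:4]\[CH3:5]`. Partner A is `C[C:7]([CH3:5])=N`, which bears C5 and C7, and partner B is `[H]/N=[CH:4]\[NH2:1]`, which bears N1 and C4.

Read the drawing first. C5 is a methyl carbon on C7, and N1 is an amino nitrogen on C4. C5-C7 and N1-C4 break while C5-C4 and C7-N1 form, so C5, C7, N1 and C4 make up a ring of four atoms at the transition state.

The forecaster argued that the exchange should be strongly disfavored because the migrating carbon would have to pass through a bridging and partly pentacoordinate geometry. The forecaster reasoned that the amino group could bridge more easily by using its lone pair. It expected N1-C4 to be only moderately stretched and C5-C4 to be still long. The forecaster reasoned that methyl and amino groups trading places should leave the energy close to thermoneutral. It concluded that the transition state should sit near the middle of the path. The forecaster inferred a figure for the barrier and a length for each of those two bonds.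

Now the calculation. Between the frontier orbitals of the partners, the gap from the HOMO of partner B to the LUMO of partner A at B3LYP-D3(BJ)/def2-SVP, 6.7 eV, is smaller than the gap from the HOMO of partner A to the LUMO of partner B at B3LYP-D3(BJ)/def2-SVP, 8.0 eV.

Next comes the energy. What follows is electronic energy at M06-2X/def2-TZVP on geometries from B3LYP-D3(BJ)/def2-SVP in the gas phase wherever nothing else is named, with each barrier counted from the complex of the two partners. The first height to look at is an 83.4 kcal/mol barrier in electronic energy above the separated molecules at B3LYP-D3(BJ)/def2-SVP in the gas phase. For the two partners, the 102.3 kcal/mol of electronic energy to distort partner A, the 18.5 kcal/mol of electronic energy to distort partner B and the electronic interaction energy of -37.4 kcal/mol between them add up to the barrier of 83.4 kcal/mol in electronic energy above the separated molecules at B3LYP-D3(BJ)/def2-SVP in the gas phase. Taken from the other starting point, the step has a 95.6 kcal/mol barrier in electronic energy above the complex of the two partners at M06-2X/def2-TZVP//B3LYP-D3(BJ)/def2-SVP in the gas phase. The blind forecast of 75.0 kcal/mol for the barrier in electronic energy above the complex of the two partners at M06-2X/def2-TZVP//B3LYP-D3(BJ)/def2-SVP in the gas phase was 20.6 kcal/mol too low.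

Let us turn to the geometry of the saddle point, which has a single imaginary frequency of 374i cm-1. In that mode, C5-C4 makes up 49% of the stretching of the four forming and breaking bonds in the imaginary mode, and C5-C7 makes up 49% of the stretching of the four forming and breaking bonds in the imaginary mode. Those are the two carbon-carbon contacts. Take the one that forms. The path closes with C5-C4 measuring 1.50 Å at the product end of the path, against C5-C4 measuring 2.26 Å at the transition state. The forecast of 2.15 Å for C5-C4 was 0.11 Å too short, which counts as a hit.

Now the bond from the amino nitrogen to its original carbon. The path opens with N1-C4 measuring 1.37 Å at the reactant end of the path, against N1-C4 measuring 1.50 Å at the transition state. The forecast of 1.95 Å for N1-C4 was 0.45 Å too long.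

That leaves the question of where the saddle point sits on the path. The bond orders are of Wiberg's kind, in the IAO basis, at B3LYP-D3(BJ)/def2-SVP. On the carbon-carbon side, C5-C4 has made 28% of its change in bond order at the transition state, and C5-C7 has made 73% of its change in bond order. On the carbon-nitrogen side, N1-C4 has made 30% of its change in bond order, and C7-N1 has made 74% of its change in bond order. The four bonds show a synchronicity of 0.71 at the transition state. The four forming and breaking bonds have made 51% of their change in bond order on average at the transition state. The blind forecast that the transition state would be central holds: the saddle point is central.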